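`CC(C)O[C@@H:4]1[CH2:7][CH:6]=[N:1]1`

A four-membered ring carries the reaction: N1, C4, C7 and C6. An isopropoxy group sits on C4 through its oxygen, and C4 also bears one hydrogen and is bonded to N1 and C7. C7 is a methylene next to C4 and C6, and C6 is doubly bonded to N1. The step as drawn is `CC(C)O[C@@H:4]1[CH2:7][CH:6]=[N:1]1>>CC(C)O/[CH:4]=[N:1]/[CH:6]=[CH2:7]`.

As drawn, from left to right, this step is a four-electron ring opening of a 1-azetine.

C7-C4 breaks, C7-C6 rises to a double bond, N1-C4 rises to a double bond, and C6-N1 drops to a single bond. How high is the saddle point of this change, and which number is meant by "the barrier"?

Start with the bare energy. Unless something else is named, an energy here is an electronic energy at ωB97M-V/def2-TZVP on geometries from B3LYP-D3(BJ)/def2-SVP in the gas phase, and a barrier is counted from the reactant at its lowest located minimum. The calculation gives a 23.4 kcal/mol barrier in electronic energy above the reactant at its lowest located minimum at ωB97M-V/def2-TZVP//B3LYP-D3(BJ)/def2-SVP in the gas phase.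

What happens once the vibrations enter? Going from electronic energy to electronic energy with zero-point energy at B3LYP-D3(BJ)/def2-SVP in the gas phase lowers the barrier, counted from the reactant at its lowest located minimum, by 1.3 kcal/mol. The saddle point then stands at a 22.1 kcal/mol barrier in electronic energy with zero-point energy above the reactant at its lowest located minimum at ωB97M-V/def2-TZVP//B3LYP-D3(BJ)/def2-SVP in the gas phase.

The next quantity is enthalpy. The enthalpy of activation is the difference in enthalpy between the transition state and the reactant. Going from electronic energy to enthalpy at B3LYP-D3(BJ)/def2-SVP in the gas phase lowers the barrier, counted from the reactant at its lowest located minimum, by 1.4 kcal/mol. The corresponding value is a 22.0 kcal/mol barrier in enthalpy above the reactant at its lowest located minimum at ωB97M-V/def2-TZVP//B3LYP-D3(BJ)/def2-SVP in the gas phase.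

What does free energy bring? With harmonic modes, the step has a 22.4 kcal/mol barrier in free energy (harmonic, 1 atm) above the reactant at its lowest located minimum at ωB97M-V/def2-TZVP//B3LYP-D3(BJ)/def2-SVP in the gas phase.

How much hangs on the low modes? Their treatment after Grimme gives a 22.3 kcal/mol barrier in free energy (low modes after Grimme, 1 atm) above the reactant at its lowest located minimum at ωB97M-V/def2-TZVP//B3LYP-D3(BJ)/def2-SVP in the gas phase. Going from electronic energy to free energy (low modes after Grimme, 1 atm) at B3LYP-D3(BJ)/def2-SVP in the gas phase lowers the barrier, counted from the reactant at its lowest located minimum, by 1.1 kcal/mol.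

And the standard state? The harmonic treatment now yields a 22.4 kcal/mol barrier in free energy (harmonic, 1 M) above the reactant at its lowest located minimum at ωB97M-V/def2-TZVP//B3LYP-D3(BJ)/def2-SVP in the gas phase. The Grimme treatment yields a 22.3 kcal/mol barrier in free energy (low modes after Grimme, 1 M) above the reactant at its lowest located minimum at ωB97M-V/def2-TZVP//B3LYP-D3(BJ)/def2-SVP in the gas phase. Going from electronic energy to free energy (low modes after Grimme, 1 M) at B3LYP-D3(BJ)/def2-SVP in the gas phase lowers the barrier, counted from the reactant at its lowest located minimum, by 1.1 kcal/mol.

Where does the count begin? The path ends on the reactant side in a minimum, and that minimum is a starting point of its own. From there the climb comes out as a 22.1 kcal/mol barrier in electronic energy above the minimum at the reactant end of the path at ωB97M-V/def2-TZVP//B3LYP-D3(BJ)/def2-SVP in the gas phase.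

Where does the step lead? The open chain `C=C/N=C/OC(C)C` stands at the far end of the path.

The step has a reaction energy in electronic energy between the minima at the two ends of the path at ωB97M-V/def2-TZVP//B3LYP-D3(BJ)/def2-SVP in the gas phase that comes to -15.8 kcal/mol.

The step shows a reaction energy in electronic energy between the minima at the two ends of the path at B3LYP-D3(BJ)/def2-SVP in the gas phase that comes to -20.6 kcal/mol.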